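Start with what sits at the reacting atoms in `CN(C)C(=O)[CH:2]=[N+:7]=[N-:3].CS[C:5]#[C:6]C>>CS[C:5]1=[C:6](C)[N:3]=[N:7][C@H:2]1C(=O)N(C)C`. As drawn, from left to right, this step is a 1,3-dipolar cycloaddition of a diazo compound to an alkyne. Left side, the diazo compound `CN(C)C(=O)[CH:2]=[N+:7]=[N-:3]`: C2 carries one hydrogen and a dimethylamide group through its carbonyl carbon, N7 is the central nitrogen with the formal plus charge, and N3 is the terminal one with the formal minus charge. The alkyne `C[C:6]#[C:5]SC` is unsymmetrical: C5 carries a methylthio group through sulfur, C6 a methyl group. Right side, the one product `CS[C:5]1=[C:6](C)[N:3]=[N:7][C@H:2]1C(=O)N(C)C`: a five-membered ring of C2, C5, C6, N3 and N7, with no formal charge on any atom. C2-C5 forms, tying the amide-bearing carbon to the sulfur-bearing alkyne carbon. N3-C6 forms, tying the terminal nitrogen to the methyl-bearing alkyne carbon. No bond is gone outright. C2-N7 drops to a single bond, and C5-C6, a triple bond in the alkyne, is a double bond in the ring, with the methylthio group and the methyl group on its two ends. C2 is now a ring carbon with four different neighbours, namely C5, N7, hydrogen and the amide carbon, and it is drawn as a stereocentre.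

Electronic energies in the gas phase are used throughout; each reaction energy is taken between the separate, relaxed molecules of the two sides; both levels are run on one set of geometries, from B3LYP-D3(BJ)/def2-SVP. The reaction energy of this step is -51.8 kcal/mol at B3LYP-D3(BJ)/def2-SVP, -51.6 kcal/mol at ωB97M-V/def2-TZVP; the shift is +0.2 kcal/mol. Among the 479 steps counted for this class, the shift has its median at -2.4 kcal/mol; -4.2 kcal/mol to -0.6 kcal/mol holds eight of ten; this step is among those counted and lies over that span. As to a further step of the class, the class's rule gives its reaction energy at ωB97M-V/def2-TZVP as the one at B3LYP-D3(BJ)/def2-SVP less 2.4 kcal/mol, allowing 1.8 kcal/mol, as far as that span reaches from the median; it is the shift's spread that the margin measures: how near either level comes to the true value is another matter. For this step the rule yields -51.8 kcal/mol less 2.4 kcal/mol, that is -54.2 kcal/mol, against -51.6 kcal/mol at ωB97M-V/def2-TZVP; 2.6 kcal/mol apart, outside the margin.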